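`CC(C)(C)[C:7]#[N+:3][CH2-:9].FC(F)(F)[C:5]#[N:1]`

I start with the groups. A tert-butyl group sits on C7 and a trifluoromethyl group sits on C5, and the whole change is this: `CC(C)(C)[C:7]#[N+:3][CH2-:9].FC(F)(F)[C:5]#[N:1]>>CC(C)(C)[C:7]1=[N:3][CH2:9][N:1]=[C:5]1C(F)(F)F`. The step drawn here, read from left to right, is a 1,3-dipolar cycloaddition of a nitrile ylide to a nitrile.

I read the left side atom by atom. In `[CH2-:9][N+:3]#[C:7]C(C)(C)C`, C7 is triple-bonded to N3. N3 carries the formal positive charge. C9 is a methylene end with the formal negative charge, and it hangs on N3. So I have a chain of three atoms, C7, N3 and C9, with the tert-butyl group at one end. In `[N:1]#[C:5]C(F)(F)F`, C5 is triple-bonded to N1, and N1 carries nothing else. That is a cyano group on the trifluoromethyl carbon. I settle that and move on.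

Now the right side. The product as drawn has a five-membered ring. It runs through C7, N3, C9, N1 and C5. Two bonds form: C7-C5 and C9-N1. Each joins an end of the chain to an atom of the cyano group. C5-N1 is a triple bond on the left and a double bond on the right. C7 is double-bonded to N3 on the right, and N3 carries no formal charge there. C9 is a plain methylene in the ring, bonded to N3 and N1. The tert-butyl group stays on C7, and the trifluoromethyl group stays on C5. I hold on to those two pairs of atoms.

I fix my yardsticks now. Energies are given in electronic energy at B3LYP-D3(BJ)/def2-SVP in the gas phase, unless something else is named, and a barrier is counted from the complex of the two partners. Charges are IAO charges and bond orders are Wiberg bond orders in the IAO basis.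

I look at the pair C7 and C5, and at the pair C9 and N1. 25% into the stretch of the path in which the bonds change, the electronic energy at B3LYP-D3(BJ)/def2-SVP in the gas phase stands at 1.8 kcal/mol above the complex of the two partners; C7-C5 is 2.30 Å long (bond order 0.24), C9-N1 is 2.59 Å long (0.14). Where does the transition state lie? The transition state lies at 28% of the stretch of the path in which the bonds change. How high is the barrier? The calculation gives a barrier of 1.8 kcal/mol in electronic energy above the complex of the two partners at B3LYP-D3(BJ)/def2-SVP in the gas phase, and beside it stands a barrier of 3.0 kcal/mol in electronic energy above the complex of the two partners at ωB97M-V/def2-TZVP//B3LYP-D3(BJ)/def2-SVP in the gas phase. How far have the bond changes come at the transition state? Judged by how far the bond changes have come at the transition state, 17% on average (under 40% early, over 60% late), the transition state is early; the per cent of the stretch says where it lies on the way, which is another measure. The path runs in one stage.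

I go back to the same atoms, C7, C5, C9 and N1. 77% into the stretch of the path in which the bonds change, the electronic energy at B3LYP-D3(BJ)/def2-SVP in the gas phase stands at 25.0 kcal/mol below the complex of the two partners; C7-C5 is 1.77 Å long (bond order 0.81), C9-N1 is 1.87 Å long (0.74). At 77% of that stretch the path is not yet at its end: the energy there lies 38.0 kcal/mol above the minimum at the product end of the path. The step has a reaction energy in electronic energy between the minima at the two ends of the path at B3LYP-D3(BJ)/def2-SVP in the gas phase that comes to -63.0 kcal/mol.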